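The forecaster's first thought on seeing `C[C:1](=O)[O:5][N-:4][C:8](=[O:2])[c:9]1ccccc1Cl>>C[C:1](=O)[O-:5].Clc1cccc[c:9]1[N:4]=[C:8]=[O:2]` was that C9 would be bonded in part to both C8 and N4 while N4-O5 would be well stretched.

As drawn, from left to right, this step is a Lossen rearrangement of an O-acyl hydroxamate anion to an isocyanate and a carboxylate ion.

What can be read from the drawing alone? N4 bears the negative charge and stands between C8 and O5. C8 is the carbonyl carbon that carries O2, and O5 is joined to the acetyl carbon C1. C9 is the ring carbon attached to C8, and a chlorine stands on the ring atom next to it. C9-N4 forms, while C9-C8 and N4-O5 break, and C8-N4 rises to a double bond.

What could a forecaster make of this with no number at hand? The forecaster reasoned that the negative charge on N4 would push electron density into N4-O5. It argued that acetate should be a willing leaving group. The forecaster thought that the ring would support the bridged transition state through its pi system. It judged the net effect of the chlorine to be small. From these points the forecaster inferred a barrier and named one figure for it.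

The geometry was argued separately. The forecaster expected C9 to stand roughly between its old and new partners. It reasoned that the breaking C9-C8 should stay shorter than the forming C9-N4 because the carbon-carbon bond is stiffer and the carbon-nitrogen bond is still being made. The forecaster judged the transition state to be central because the leaving group should be well departed while migration should be roughly midway.

Each of these claims needs its own test, and what has to be known first is the height of the climb. Barriers are counted from the minimum at the reactant end of the path; unless something else is named they are given in electronic energy, in a conductor-like polarizable continuum model of water, at ωB97M-V/def2-TZVP//B3LYP-D3(BJ)/ma-def2-SVP (with p functions on hydrogen); the geometries were optimised in that medium too. The calculation gives a 29.9 kcal/mol barrier in electronic energy above the minimum at the reactant end of the path at ωB97M-V/def2-TZVP//B3LYP-D3(BJ)/ma-def2-SVP (with p functions on hydrogen) in a conductor-like polarizable continuum model of water. The blind forecast of 24.0 kcal/mol for the barrier in electronic energy above the minimum at the reactant end of the path at ωB97M-V/def2-TZVP//B3LYP-D3(BJ)/ma-def2-SVP (with p functions on hydrogen) in a conductor-like polarizable continuum model of water came out 5.9 kcal/mol too low.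

And what does the whole step release once it is over? Next comes a -31.1 kcal/mol reaction energy in electronic energy between the minima at the two ends of the path at ωB97M-V/def2-TZVP//B3LYP-D3(BJ)/ma-def2-SVP (with p functions on hydrogen) in a conductor-like polarizable continuum model of water.

Now the geometry at the top of the climb, one bond at a time. How close has the ring carbon come to nitrogen? The optimised structure has C9-N4 measuring 1.90 Å at the transition state. The forecast of 2.05 Å for C9-N4 came out 0.15 Å too long, which counts as a hit. For comparison, the isocyanate end of the step has C9-N4 measuring 1.38 Å at the product end of the path.

What, then, of the bond that the ring must leave? The path offers C9-C8 measuring 1.52 Å at the reactant end of the path and C9-C8 measuring 1.62 Å at the transition state. The forecast of 1.92 Å for C9-C8 came out 0.30 Å too long.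

The third bond needs the same check. Here the path offers N4-O5 measuring 1.45 Å at the reactant end of the path and N4-O5 measuring 2.14 Å at the transition state.

Is this structure a genuine saddle point, and which motions carry it over the top? It has a single imaginary frequency of 523i cm-1. C9-N4 makes up 45% of the stretching of the three forming and breaking bonds in the imaginary mode, and N4-O5 makes up 48% of the stretching of the three forming and breaking bonds in the imaginary mode. C9-C8 makes up 7% of the stretching of the three forming and breaking bonds in the imaginary mode.

Lengths alone cannot say how far each bond has travelled, so a second measure is needed. By bond order is meant the Wiberg bond order in the IAO basis, by charge the IAO charge, at B3LYP-D3(BJ)/ma-def2-SVP (with p functions on hydrogen). What has happened to the oxygen that departs? It appears as O5 with a charge of -0.28 e at the reactant end of the path and O5 with a charge of -0.58 e at the transition state.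

Which bond orders does the saddle point carry? Its three drawn changes come as C9-N4 with a bond order of 0.38, C9-C8 with a bond order of 0.65 and N4-O5 with a bond order of 0.26. Around the carbonyl carbon stand C8-N4 with a bond order of 1.65 and C8-O2 with a bond order of 1.59.

How do those orders read as progress from one end of the path to the other? C9-N4 stands at 34% of its change in bond order, and C9-C8 stands at 31% of its change in bond order. N4-O5 stands at 72% of its change in bond order. At the transition state, C9-N4 is less advanced than N4-O5, and N4-O5 is further along than C9-C8 at the transition state. As for the sequence, along the path N4-O5 changes before C9-N4, and along the path N4-O5 changes before C9-C8.

One question remains, the position of the saddle point on the path. On average the three forming and breaking bonds stand at 45% of their change in bond order at the transition state. The blind forecast that the transition state would be central holds: the transition state is central.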